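`CC1(C)Cc2nc(NCc3ccccc3)ccc2[C:6](=[O:5])C1.[RuH:4]<-1<-2<-3<-4<-56(<-[c]7(C(C)C)[cH]1[cH]2[c]5([cH]3[cH]74)C)<-[NH2:1]CC[N]6S(C)(=O)=O`

You asked what becomes of this ketone and what the step costs. The organic partner carries its carbonyl group, C6 with oxygen O5, in a saturated six-membered ring fused to a pyridine ring. C6 is bonded directly to the pyridine ring, a benzylamino group sits on the pyridine ring, and two methyl groups share one carbon of the saturated ring. In the drawing no bond joins this molecule to ruthenium, and it stands as a separate partner beside the metal complex. `CC1(C)Cc2nc(NCc3ccccc3)ccc2[C:6](=[O:5])C1.[RuH:4]<-1<-2<-3<-4<-56(<-[c]7(C(C)C)[cH]1[cH]2[c]5([cH]3[cH]74)C)<-[NH2:1]CC[N]6S(C)(=O)=O>>CC1(C)Cc2nc(NCc3ccccc3)ccc2[C@@H:6]([OH:5])C1.[Ru:4]<-1<-2<-3<-4<-56([N](CC[NH:1]6)S(=O)(=O)C)<-[c]6([cH]5[cH]4[c]3(C)[cH]2[cH]16)C(C)C`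

What happens here is a transfer of two hydrogens, one from ruthenium and one from nitrogen, to a carbonyl group. Now read the metal. In the starting complex Ru4 carries cymene and a mesylated ethylenediamine. The diamine holds ruthenium through N1 and through its sulfonylated nitrogen, closing a five-membered ring with the metal. The hydride H4 sits on Ru4, and N1 carries H1 and one further hydrogen. As the drawing has it, C6-H4 and O5-H1 form while Ru4-H4 and N1-H1 break. The other side of the drawing therefore has an alcohol at C6, now a stereocentre, and a ruthenium complex whose N1 keeps one hydrogen. The neural network potential OrbMol v2 produced both geometries and energies.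

The drawing leaves some questions open. Do the partners stay apart, or do they sit together as one unit? How far has each hydrogen travelled at the top of the path? Does the path stop on the way? What does the step cost?

Take the first question. The two drawn molecules lie together as one complex at the start and at the end. No bond lengths are given for the start and the end, as too few were checked.

Turn to the second question, with H4 as the hydride and H1 as the proton. C6-H4 is 1.24 Å in the transition state, and at the transition state Ru4-H4 comes to 1.87 Å. N1-H1 is 1.20 Å at the transition state, and O5-H1 is 1.31 Å in the transition state. The angle Ru4-H4-C6 measures 153° in the transition state, and the angle N1-H1-O5 is 165° in the transition state. O5-C6 is 1.33 Å at the saddle point, and at the saddle point Ru4-N1 measures 2.09 Å. At the saddle point the hydride lies nearer to carbon than to the metal but still bridges both, and the proton is on the move.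

Now the third question. A stop on the way, at an ion pair in which only the hydride has moved, is not ruled out by this method, and it would mean a second saddle point.

Last comes the cost you asked about. OrbMol v2 imitates ωB97M-V/def2-TZVPD, and a small network taught at this level on similar steps corrected its electronic energies. Here is how to read what follows. Barriers are counted from the starting minimum, in gas-phase electronic energy. This step carries a barrier of 26.7 kcal/mol. One conformer and arrangement of the partners was followed, and a lower one is not ruled out. The step ends 10.2 kcal/mol above its start, which leaves a barrier of 16.5 kcal/mol for the way back. The electronic energies hold no zero-point energy, while a hydrogen moves in this step. The remaining steps of the cycle were not calculated.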